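`c1ccc([C:4]#[N+:2][S-:7])cc1.CC(=O)OCC[C:8]#[CH:9]>>CC(=O)OCC[c:8]1[s:7][n:2][c:4](-c2ccccc2)[cH:9]1`
`c1ccc([C:4]#[N+:2][S-:7])cc1.COC(=O)OC[C:8]#[CH:9]>>COC(=O)OC[c:8]1[s:7][n:2][c:4](-c2ccccc2)[cH:9]1`

Taken from left to right as drawn, each of the two reactions is a 1,3-dipolar cycloaddition of a nitrile sulfide to an alkyne.

Same in both: the left-hand side holds one nitrile sulfide, a chain of C4, N2 and S7 with a phenyl ring on C4, plus one terminal alkyne, C8 triple-bonded to C9, with a hydrogen on C9 and a methylene on C8. The chain carries formal charges: plus on N2, minus on S7. The right-hand side of each reaction is a single molecule with a five-membered ring of one sulfur, one nitrogen and three carbons, and it has no formal charges.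

Bonds, once for both: C4-C9 forms and S7-C8 forms, and these close the ring, which reads S7, N2, C4, C9, C8 and back to S7. No bond is gone outright. C4-N2 and C9-C8, each drawn triple on the left, are ring bonds on the right.

The one change is what hangs on that methylene. In the acetoxymethyl member it carries the acetoxymethyl group, a second methylene whose oxygen bears an acetyl. In the methoxycarbonyloxy member it carries the methoxycarbonyloxy group, attached through oxygen to a carbonyl carbon that bears a methoxy. On the left the methylene stands on the alkyne carbon C8; on the right it stands on the ring carbon C8, now bonded to S7. On both sides the changed group is on no atom whose bonds change and next to none: the methylene lies between it and C8.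

Which member has the lower, that is the more negative, reaction energy is said only for differences above 1.0 kcal/mol; right-hand side less left-hand side, taken between the separate, relaxed molecules of the two sides: that is either member's reaction energy; the four numbers rest on the structures optimised at B3LYP-D3(BJ)/def2-SVP; neither the kind of energy nor the medium changes: each number is an electronic reaction energy in the gas phase.

At B3LYP-D3(BJ)/def2-SVP the acetoxymethyl member shows a reaction energy of -81.6 kcal/mol, the methoxycarbonyloxy member one of -83.3 kcal/mol; the two differ by 1.7 kcal/mol, with the methoxycarbonyloxy member the lower.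

The acetoxymethyl member's reaction energy at ωB97M-V/def2-TZVP amounts to -86.5 kcal/mol, the methoxycarbonyloxy member's to -88.7 kcal/mol, so that the methoxycarbonyloxy member lies 2.2 kcal/mol lower.

The difference, the methoxycarbonyloxy member's reaction energy less the acetoxymethyl member's, is itself a reaction energy: that of a formal exchange, the methoxycarbonyloxy member's reaction run forwards and the acetoxymethyl member's run backwards.

The shifts from B3LYP-D3(BJ)/def2-SVP to ωB97M-V/def2-TZVP are -4.9 kcal/mol (the acetoxymethyl member) and -5.4 kcal/mol (the methoxycarbonyloxy member); the difference reads -1.7 kcal/mol at B3LYP-D3(BJ)/def2-SVP and -2.2 kcal/mol at ωB97M-V/def2-TZVP and so changes by 0.5 kcal/mol.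

From 325 reactions of this class 434 pairs were formed and counted: signs aside, the median is 6.5 kcal/mol for a reaction energy's shift and 0.5 kcal/mol for a difference's change, and 1.1 kcal/mol bounds the change in eight pairs out of ten; for the 229 pairs that can be ranked at B3LYP-D3(BJ)/def2-SVP, the ranking at ωB97M-V/def2-TZVP is the same in 199, reversed in 6 and too close to call in 24; this pair is one of the pairs counted for the class.

Looking ahead to the next pair of this class, the difference at B3LYP-D3(BJ)/def2-SVP is kept as the estimate at ωB97M-V/def2-TZVP, with 1.1 kcal/mol either way covering eight cases out of ten; the ranking is kept in 199 of 229 ranked pairs; one reaction energy alone shifts by 6.5 kcal/mol in the median, at least double the 0.5 kcal/mol of a difference; the 1.1 kcal/mol reflects how the differences scatter, not how accurate either level is.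

Held against that rule, this pair's difference changes by 0.5 kcal/mol, within the rule's 1.1 kcal/mol; the ranking is the same both times: the methoxycarbonyloxy member lies lower at B3LYP-D3(BJ)/def2-SVP and at ωB97M-V/def2-TZVP.

How often such an estimate holds was counted on some computed cases of the class; for further cases it may hold less often.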